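The reactant `O=[C:2]1C[CH:1]=[C:9](O)[CH:8]1O` is a five-membered carbon ring. C2 is its carbonyl carbon. On one side C2 is bonded to C8, which carries a hydroxyl group; on the other side it is bonded to the ring methylene, which in turn is bonded to C1. C9 sits between C8 and C1, carries the second hydroxyl group, and is drawn with a double bond to C1. In the product `O=[C:2]1C[CH:1]1/[C:9](O)=[CH:8]/O` the carbonyl carbon belongs to a three-membered ring made of C2, the methylene carbon and C1, and a side chain of C9 and C8 hangs from C1, each of the two carbons still bearing its hydroxyl group. Reading one drawing against the other, C2-C1 forms and C8-C2 breaks. C8-C9 rises to a double bond, and C9-C1 drops to a single bond. The carbonyl carbon thus moves from one end of the three-carbon unit C8, C9, C1 to the other, and the reacting atoms C2, C8, C9 and C1 form a ring of four atoms at the transition state.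

From the structures alone, the forecaster reasoned that the small ring of the product would make the step costly in energy. It reasoned that the saddle point should therefore look like the product and should come late on the path. The forecaster thought that the two hydroxyl groups could support the emerging double bond as the old bond loosens, so it expected the loosening of C8-C2 to run ahead of the closing of C2-C1. The forecaster pictured a path in two stages through a single saddle, in which a portion of loosening would be succeeded by a portion of ring closure. Its guessed barrier was that of a demanding shift to an unfavourable product.

Two conventions are needed for walking along the path: what follows is electronic energy at B3LYP-D3(BJ)/def2-SVP in the gas phase wherever nothing else is named, with each barrier counted from the minimum at the reactant end of the path, and bond orders are Wiberg bond orders in the IAO basis and charges are IAO charges. The place to look on the reactant side is the pair of distances from the carbonyl carbon to its old and its new partner: at 25% of the stretch of the path in which the bonds change the electronic energy at B3LYP-D3(BJ)/def2-SVP in the gas phase is 24.3 kcal/mol above the minimum at the reactant end of the path, with C2-C1 at 2.22 Å (bond order 0.08), C8-C2 at 1.64 Å (0.82). The next thing to locate is the top of the profile, and the transition state comes at 75% of the stretch of the path in which the bonds change. The climb to it comes out as a 61.8 kcal/mol barrier in electronic energy above the minimum at the reactant end of the path at B3LYP-D3(BJ)/def2-SVP in the gas phase. A single-point energy on the same geometries yields a 65.9 kcal/mol barrier in electronic energy above the minimum at the reactant end of the path at ωB97M-V/def2-TZVP//B3LYP-D3(BJ)/def2-SVP in the gas phase. Regarding the height, the blind forecast of 50.0 kcal/mol for the barrier in electronic energy above the minimum at the reactant end of the path at B3LYP-D3(BJ)/def2-SVP in the gas phase lies 11.8 kcal/mol under the calculated value. The blind forecast that the transition state would be late holds: judged by how far the bond changes have come, the transition state is late.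

How far have the two bonds at C2 come at the saddle point? There, at the transition state, C2-C1 is less advanced than C8-C2. For the progress of each bond along the stretch, C8-C2 is half changed at 59% of the stretch of the path in which the bonds change, and C2-C1 is half changed at 74% of that stretch. On the sequence of the two: the blind forecast that C8-C2 would change before C2-C1 along the path has the numbers leaning in its favour: they put C8-C2 ahead, though not by enough on every measure for a firm call. As for the shape of the profile, the forecast that the path would run in two stages does not hold: the path runs in one stage. What remains to inspect is the three-membered ring at the product end, where at 99% of the stretch of the path in which the bonds change the electronic energy at B3LYP-D3(BJ)/def2-SVP in the gas phase is 48.1 kcal/mol above the minimum at the reactant end of the path, with C2-C1 at 1.51 Å (bond order 0.88), C8-C2 at 2.71 Å (0.06).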